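`CO[C:8]1=[CH:7][CH:6]=[CH:9][C@@H:4]1[SiH3:3]>>CO[C@@:8]1([SiH3:3])[CH:7]=[CH:6][CH:9]=[CH:4]1`

`N#CC[C:8]1=[CH:7][CH:6]=[CH:9][C@H:4]1[SiH3:3]>>N#CC[C@:8]1([SiH3:3])[CH:7]=[CH:6][CH:9]=[CH:4]1`

Read from left to right, both reactions drawn here are of one class: each is a [1,5]-sigmatropic shift of a silyl group around a cyclopentadiene ring.

The single change between the two structures is the group on C8: the methoxy member has a methoxy group there, joined through its oxygen, and the cyanomethyl member has a cyanomethyl group, joined through a methylene carbon that bears the cyano group. Each reactant is a cyclopentadiene, a five-membered carbon ring. A silyl group stands on C4, the saturated ring carbon, which also bears a hydrogen; the ring double bonds are C8-C7 and C6-C9. In both reactions Si3-C8 forms and Si3-C4 breaks. C8-C7 drops to a single bond and C6-C9 drops to a single bond; C4-C9 rises to a double bond and C7-C6 rises to a double bond. The changed group sits directly on an atom that gains a bond, and C8 is the ring neighbour of C4, the atom that loses one. Each product is a cyclopentadiene in which C8 is the saturated ring carbon, bearing the silyl group beside its methoxy or cyanomethyl group.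

All barriers here are electronic energies from one level, B3LYP-D3(BJ)/def2-SVP; no lower barrier is named where the two lie within 1.0 kcal/mol; the zero of both barriers is the reactant at its lowest located minimum; one set of geometries, from the gas phase, serves both media.

In the gas phase, the methoxy member has a barrier of 20.9 kcal/mol and the cyanomethyl member one of 15.4 kcal/mol: the cyanomethyl member has the lower one, by 5.5 kcal/mol.

For the methoxy member the barrier in a conductor-like polarizable continuum model of acetonitrile is 20.9 kcal/mol, for the cyanomethyl member it is 15.8 kcal/mol; the gap is 5.1 kcal/mol, and the lower barrier is the cyanomethyl member's.

The barriers move by 0.0 kcal/mol for the methoxy member and by +0.4 kcal/mol for the cyanomethyl member between the gas phase and the conductor-like model of acetonitrile; the cyanomethyl member's barrier less the methoxy member's makes a gap of -5.5 kcal/mol before the change and of -5.1 kcal/mol after, a move of 0.4 kcal/mol.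

Over 132 counted pairs, made of 107 reactions of this class, the median size of a barrier's move is 0.1 kcal/mol, that of a gap's move 0.2 kcal/mol; 0.5 kcal/mol or less holds for eight of ten gaps; the order that is called in the gas phase, in 98 pairs, stands in the conductor-like model of acetonitrile in 95, is turned round in none and is too close to call in 3; this pair is among those counted.

Where a further pair of the class comes in, the gap in the conductor-like model of acetonitrile is usually found within 0.5 kcal/mol of the gap in the gas phase; against a gap's 0.2 kcal/mol, a barrier's own median move is 0.1 kcal/mol: no more; what is counted is how the change of medium carries through a pair, not the error of the continuum model.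

Worked on this pair: a move of 0.4 kcal/mol, within the 0.5 kcal/mol that eight of ten keep; and the order stands: the lower barrier is the cyanomethyl member's in the gas phase and in the conductor-like model of acetonitrile.

How often such an estimate holds was counted on some computed cases of the class; for further cases it may hold less often.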